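What can be read off the drawings before any energy is known? In `C[Si](C)(C)[CH:2]=[N+:1]=[N-:6]` the carbon C2 bears a trimethylsilyl group and one hydrogen, and it is joined to N1, which is joined to the terminal nitrogen N6. In `C/[CH:9]=[CH:4]/C=O` the alkene carbon C9 bears a methyl group, and C4 bears the aldehyde group. Two bonds form: C2-C9 is a new bond, and N6-C4 is a new bond. The product `C[C@H]1[C@H](C=O)N=N[C@@H]1[Si](C)(C)C` is a ring of five atoms, with silyl, methyl and aldehyde groups on its three carbons.

How high should the climb be? The forecaster reasoned that the diazo carbon would be the electron-rich end of its molecule and that the methyl-bearing alkene carbon would be the electron-poor end of the enal. It thought the aldehyde group, kept conjugated with the alkene, should help the barrier, while the methyl group was expected to add to it slightly. For the reaction energy the forecaster argued that two pi bonds would be traded for two sigma bonds, and that lost conjugation of the aldehyde should take back a part of the release.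

Before a number can mean anything, its convention has to be known: what follows is electronic energy at ωB97M-V/def2-TZVP on geometries from B3LYP-D3(BJ)/def2-SVP in the gas phase wherever nothing else is named, with each barrier counted from the separated molecules. The saddle point, with its ring of five reacting atoms, comes out with an 11.4 kcal/mol barrier in electronic energy above the separated molecules at ωB97M-V/def2-TZVP//B3LYP-D3(BJ)/def2-SVP in the gas phase. On that height, the blind forecast of 12.0 kcal/mol for the barrier in electronic energy above the separated molecules at ωB97M-V/def2-TZVP//B3LYP-D3(BJ)/def2-SVP in the gas phase came out 0.6 kcal/mol too high, which counts as a hit. The blind forecast of -38.0 kcal/mol for the reaction energy in electronic energy between the separate, relaxed molecules of the two sides at ωB97M-V/def2-TZVP//B3LYP-D3(BJ)/def2-SVP in the gas phase came out 10.1 kcal/mol too low.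

Is this the only figure that may be called the barrier? What does vibration at absolute zero do to it? Here going from electronic energy to electronic energy with zero-point energy at B3LYP-D3(BJ)/def2-SVP in the gas phase raises the barrier, counted from the separated molecules, by 2.0 kcal/mol. With thermal terms included, the same saddle point has a 12.5 kcal/mol barrier in enthalpy above the separated molecules at ωB97M-V/def2-TZVP//B3LYP-D3(BJ)/def2-SVP in the gas phase. What then of free energy? In the calculation, going from electronic energy to free energy (harmonic, 1 atm) at B3LYP-D3(BJ)/def2-SVP in the gas phase raises the barrier, counted from the separated molecules, by 16.3 kcal/mol, and the result is a 27.8 kcal/mol barrier in free energy (harmonic, 1 atm) above the separated molecules at ωB97M-V/def2-TZVP//B3LYP-D3(BJ)/def2-SVP in the gas phase. Does the handling of the softest vibrations matter? Treated the other way, they leave a 27.8 kcal/mol barrier in free energy (low modes after Grimme, 1 atm) above the separated molecules at ωB97M-V/def2-TZVP//B3LYP-D3(BJ)/def2-SVP in the gas phase. One question remains, that of the reference concentration. The standard state of a free energy for dissolved species is a fixed concentration of one mole per litre for each species, in place of a fixed gas pressure. Referred to that state, the computed value is a 25.9 kcal/mol barrier in free energy (low modes after Grimme, 1 M) above the separated molecules at ωB97M-V/def2-TZVP//B3LYP-D3(BJ)/def2-SVP in the gas phase.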